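Which bonds have to be made and broken, and between which labelled atoms, in this reaction: `C[N+:9](=[CH2:7])[N-:8]C(=O)C(F)(F)F.c1cc([C:4]#[CH:3])ccn1>>C[N:9]1[CH2:7][C:4](c2ccncc2)=[CH:3][N:8]1C(=O)C(F)(F)F`?

As drawn, from left to right, this step is a 1,3-dipolar cycloaddition of an azomethine imine to an alkyne. Let us read it from the bonds. Two bonds form, C7-C4 and N8-C3, and each joins one molecule to the other. The drawing marks no bond as breaking outright. Two bonds lose order instead: C7-N9 drops to a single bond, and C4-C3 drops from a triple to a double bond.

Now the molecules. The first, `[CH2:7]=[N+:9](C)[N-:8]C(=O)C(F)(F)F`, has a chain of three atoms at its reacting end: C7, N9 and N8. C7 is a methylene end, with two hydrogens, double-bonded to N9. N9 bears a methyl group and the formal positive charge. N8 bears the formal negative charge and a trifluoroacetyl group, attached through its carbonyl carbon. The second molecule, `[CH:3]#[C:4]c1ccncc1`, is a terminal alkyne: C3 carries one hydrogen, and C4 carries a pyridine ring, attached at the ring carbon opposite the ring nitrogen. In the product, `C[N:9]1[CH2:7][C:4](c2ccncc2)=[CH:3][N:8]1C(=O)C(F)(F)F`, the new bonds close a ring of five atoms, running N9, C7, C4, C3, N8, and neither nitrogen carries a formal charge.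

A solvent model enters by single points alone, on the geometries optimised in the gas phase; one level serves throughout, B3LYP-D3(BJ)/def2-SVP, and the energies are electronic; the zero of every barrier is the separated molecules. This step has a barrier of 6.6 kcal/mol in the gas phase and one of 8.6 kcal/mol in a conductor-like polarizable continuum model of toluene, and the shift is +2.0 kcal/mol. Across the 187 steps counted in this class, this change of medium moves the barrier by +1.7 kcal/mol in the median; +1.0 kcal/mol to +3.0 kcal/mol covers eight of ten steps; this step belongs to those counted and lies within that span. With a further step of the class in view, to get the barrier in the conductor-like model of toluene, add 1.7 kcal/mol to the one in the gas phase; the margin on that is 1.3 kcal/mol, the farthest that the span runs from its median; that margin is on the change of medium alone; the margin of this class is larger than half of its median shift (1.3 kcal/mol against 1.7 kcal/mol): in eight of ten counted steps the barrier shifts the same way, by +1.0 kcal/mol at one end and +3.0 kcal/mol at the other. Carried out on this step, the rule gives 6.6 kcal/mol plus 1.7 kcal/mol, that is 8.3 kcal/mol, and the calculation in the conductor-like model of toluene has 8.6 kcal/mol; the gap, 0.3 kcal/mol, lies inside the margin; had nothing been added, 2.0 kcal/mol would lie between the two.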